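How high is the barrier of this step, and what becomes of that number at other levels of theory?

Let's start with the bonds, whose labels are in the reaction as drawn: `CS/[CH:6]=[CH:3]/[CH:9]=[CH2:1].FC(F)C[CH:8]=[O:7]>>CS[C@H:6]1[CH:3]=[CH:9][CH2:1][O:7][C@@H:8]1CC(F)F`. C6-C8 and C1-O7 are the new bonds, and no bond is drawn as broken outright. C8-O7 drops to a single bond, C6-C3 drops to a single bond, and C9-C1 drops to a single bond, while C3-C9 rises to a double bond. Read the product around its ring and you pass through C6, C3, C9, C1, O7 and C8, a ring of six atoms, with the methylthio group on C6 and the difluoroethyl chain on C8.

As drawn, from left to right, this step is a hetero-Diels-Alder reaction of a diene with a heterodienophile.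

At the saddle point the reacting atoms form a ring of six atoms, and its shape is exo. That saddle point and the minima on both sides were optimised at B3LYP-D3(BJ)/def2-SVP in gas phase. Now for your question. How high does the saddle point stand, and how far apart do the two sides lie? Then, with the structures held as they are, what does each further level give?

For a start, what follows is electronic energy at B3LYP-D3(BJ)/def2-SVP in the gas phase, with each barrier counted from the separated molecules, wherever nothing else is named. On this footing the step has a barrier of 17.3 kcal/mol above the separated molecules, in electronic energy at B3LYP-D3(BJ)/def2-SVP in the gas phase. The two sides are separated by a reaction energy of -27.9 kcal/mol between the separate, relaxed molecules of the two sides, in electronic energy at B3LYP-D3(BJ)/def2-SVP in the gas phase.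

Let's take the dispersion term away next. A single point on those structures with that term left out brings a barrier of 27.8 kcal/mol above the separated molecules, in electronic energy at B3LYP/def2-SVP//B3LYP-D3(BJ)/def2-SVP in the gas phase. For the two sides it brings a reaction energy of -18.8 kcal/mol between the separate, relaxed molecules of the two sides, in electronic energy at B3LYP/def2-SVP//B3LYP-D3(BJ)/def2-SVP in the gas phase. At B3LYP-D3(BJ)/def2-SVP, in electronic energy, the D3(BJ) dispersion term lowers the barrier, counted from the separated molecules, by 10.5 kcal/mol.

What if the dispersion term returns and only the basis set changes? That single point brings a barrier of 16.7 kcal/mol above the separated molecules, in electronic energy at B3LYP-D3(BJ)/6-31G(d)//B3LYP-D3(BJ)/def2-SVP in the gas phase. The two sides now stand at a reaction energy of -27.8 kcal/mol between the separate, relaxed molecules of the two sides, in electronic energy at B3LYP-D3(BJ)/6-31G(d)//B3LYP-D3(BJ)/def2-SVP in the gas phase. Going from B3LYP-D3(BJ)/def2-SVP to B3LYP-D3(BJ)/6-31G(d)//B3LYP-D3(BJ)/def2-SVP, in electronic energy in the gas phase, moves the barrier, counted from the separated molecules, by 0.6 kcal/mol: the two values count as about the same.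

Go back to the original basis set and change the functional, and the calculation brings a barrier of 15.8 kcal/mol above the separated molecules, in electronic energy at PBE0-D3(BJ)/def2-SVP//B3LYP-D3(BJ)/def2-SVP in the gas phase. The two sides come to a reaction energy of -35.8 kcal/mol between the separate, relaxed molecules of the two sides, in electronic energy at PBE0-D3(BJ)/def2-SVP//B3LYP-D3(BJ)/def2-SVP in the gas phase. Going from B3LYP-D3(BJ)/def2-SVP to PBE0-D3(BJ)/def2-SVP//B3LYP-D3(BJ)/def2-SVP, in electronic energy in the gas phase, lowers the barrier, counted from the separated molecules, by 1.5 kcal/mol.

The final single point changes functional and basis set at once, and it brings a barrier of 27.4 kcal/mol above the separated molecules, in electronic energy at ωB97X-D/def2-TZVP//B3LYP-D3(BJ)/def2-SVP in the gas phase. Its value for the two sides is a reaction energy of -25.3 kcal/mol between the separate, relaxed molecules of the two sides, in electronic energy at ωB97X-D/def2-TZVP//B3LYP-D3(BJ)/def2-SVP in the gas phase. Going from B3LYP-D3(BJ)/def2-SVP to ωB97X-D/def2-TZVP//B3LYP-D3(BJ)/def2-SVP, in electronic energy in the gas phase, raises the barrier, counted from the separated molecules, by 10.1 kcal/mol.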